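Which bonds change in the step `C[C@@H]1[C@@H](CO)[C@:1]2(C)[N:2]=[CH:3][C@H:7]1[N:9]=[N:5]2>>C[C@@H]1[C@@H](CO)[C:1](C)=[N:2][CH:3]=[CH:7]1.[N:9]#[N:5]`, and how far along its path does the saddle point lie, within its class and beside other classes?

In the reactant `C[C@@H]1[C@@H](CO)[C@:1]2(C)[N:2]=[CH:3][C@H:7]1[N:9]=[N:5]2`, C1 bears a methyl group and C7 bears a hydrogen. Next to C1 stands a ring carbon that bears a hydroxymethyl group and a hydrogen. Next to C7 stands a ring carbon that bears a methyl group and a hydrogen, and these two substituted carbons are bonded to each other. The hydroxymethyl group stands one carbon away from C1, so its oxygen lies three bonds from C1. C3 bears a hydrogen and is bonded to C7, while N2, N5 and N9 carry no substituent. C1 and C7 are the bridgeheads, and three bridges of two atoms each join them. N2 and C3 form one bridge, held by a carbon-nitrogen double bond. N5 and N9 form the second, held by a nitrogen-nitrogen double bond. The two substituted saturated carbons form the third.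

The step drawn here, read from left to right, is a retro-Diels-Alder loss of dinitrogen from the bicyclic adduct of an azine and an alkene.

Two bonds break: C1-N5 and N9-C7. These are the two bonds that tie the nitrogen bridge to the bridgeheads, so N5 and N9 leave as one molecule, `[N:9]#[N:5]`. No bond forms between atoms that are apart in the reactant. N5-N9 rises to a triple bond. In the remaining skeleton, C1-N2 rises to a double bond, C3-N2 drops to a single bond, and C7-C3 rises to a double bond.

What remains is `C[C:1]1=[N:2][CH:3]=[CH:7][C@H](C)[C@H]1CO`, a six-membered ring with one nitrogen atom and two double bonds. Around this ring the atoms run C1, N2, C3, C7, the carbon with the methyl group, the carbon with the hydroxymethyl group, and back to C1. C1 keeps its methyl group and C7 keeps its hydrogen. C1 and C7 are stereocentres in the reactant and carry double bonds in the product. The two carbons of the saturated bridge are stereocentres on both sides of the arrow. No bond to the hydroxymethyl group or to either methyl group changes as drawn.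

A bond's progress is the share made of its change in Wiberg bond order from end to end of the path; the energies, electronic, in the gas phase, at B3LYP-D3(BJ)/def2-SVP, count from the minimum at the reactant end of the path.

7.4 kcal/mol is the barrier, -31.5 kcal/mol the reaction energy.

The saddle point has C1-N5 at 1.83 Å (bond order 0.56) and N9-C7 at 1.83 Å (bond order 0.58).

The 376 steps of its class, computed alike, have a median of 39% for how far the two breaking bonds have come at the saddle point, and eight of ten lie between 36% and 42%; here it is 39% on the mean: this step lies inside that span.

Halved at the median of their reaction energies, -35.3 kcal/mol, these steps show a median of 38% at the saddle points of the more downhill half and of 39% in the other half: within a point of each other: in this class the two halves do not part; this step is of the less downhill half.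

Three classes computed alike, in the order of their median reaction energies, each with that median and with the median of how far the bonds have come at its saddle points: this step's own class, 376 steps: -35.3 kcal/mol, 39%; 1,493 steps of the kind a 1,3-dipolar cycloaddition of a nitrile oxide to an alkene: -34.6 kcal/mol, 26%; 79 steps of the kind a 1,3-dipolar cycloaddition of nitrous oxide to an alkene: +0.9 kcal/mol, 42%.

On a next step of this step's class allow for 3 points to either side of the class's median: eight of ten or more of its steps lie within that. At the more reliable ωB97M-V/def2-TZVP the median reaction energy for the 1,3-dipolar cycloaddition of a nitrile oxide to an alkene would be about -45 kcal/mol in place of -34.6 kcal/mol. At ωB97M-V/def2-TZVP the median reaction energy for the 1,3-dipolar cycloaddition of nitrous oxide to an alkene would be about -5 kcal/mol in place of +0.9 kcal/mol, so over half of the steps counted for it are downhill, not uphill.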